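Start with what sits on the reacting atoms in `CN[C:7](=O)[C:1](C)(O)[C-:3]=[NH2+:9]`. C1 is a quaternary carbon that carries a methyl group, a hydroxyl group, the amide carbonyl carbon C7 and C3. C3 bears a formal negative charge and is drawn doubly bonded to N9, which carries the formal positive charge. In the product `CN[C:7](=O)/[C:3]([NH2:9])=[C:1](\C)O` the amide carbon has moved over to the neighbouring carbon. The C7-C3 bond forms and the C7-C1 bond breaks. C3-C1 rises to a double bond, C3-N9 drops to a single bond, and both formal charges are gone. C7, C1 and C3 make up a ring of three atoms at the crossing point.

The forecaster reasoned that a negatively charged C3 next to an electrophilic carbonyl carbon should attack readily. It expected an easy climb for that reason. The forecaster thought the strong driving force toward a neutral product should put the crossing point close to the starting material. The old bond would then be stretched yet still bonded, and the new bond should be the longer of the two. The forecaster concluded that C7-C1 would have changed further in bond order than C7-C3.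

What does the migrating carbon look like at the saddle point? The calculation gives 1.91 Å for C7-C3 and 1.90 Å for C7-C1 at the transition state. On the new bond, the forecast of 2.10 Å for C7-C3 came out 0.19 Å too long. On the old bond, the forecast of 1.90 Å for C7-C1 came out exactly right, which counts as a hit.

How far has each bond come? For what follows, the charges are IAO charges and the bond orders are of Wiberg's kind, in the IAO basis, at B3LYP-D3(BJ)/def2-SVP. The calculation finds that C7-C3 has made 42% of its change in bond order at the transition state, and that C7-C1 has made 51% of its change in bond order. On the question of which one is further, the blind forecast that C7-C1 would be further along than C7-C3 at the transition state has the numbers leaning in its favour: they put C7-C1 ahead, though not by enough on every measure for a firm call. As for the place along the path, the transition state is central.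

Now the energies, for which the level is M06-2X/def2-TZVP//B3LYP-D3(BJ)/def2-SVP in the gas phase and the energies are given in electronic energy, unless something else is named; a barrier is counted from the minimum at the reactant end of the path. The step ends with a reaction energy of -36.1 kcal/mol in electronic energy between the minima at the two ends of the path at M06-2X/def2-TZVP//B3LYP-D3(BJ)/def2-SVP in the gas phase. The climb comes out of the calculation as a 23.8 kcal/mol barrier in electronic energy above the minimum at the reactant end of the path at M06-2X/def2-TZVP//B3LYP-D3(BJ)/def2-SVP in the gas phase. On that height, the blind forecast of 10.0 kcal/mol for the barrier in electronic energy above the minimum at the reactant end of the path at M06-2X/def2-TZVP//B3LYP-D3(BJ)/def2-SVP in the gas phase came out 13.8 kcal/mol too low.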